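`Br[C:8]#[N+:2][O-:9].CC(C)(C)/[CH:1]=[CH:4]/[N+](=O)[O-]`

The bonds change within a ring of five atoms: C8, N2 and O9 of `Br[C:8]#[N+:2][O-:9]`, and C1 and C4 of `CC(C)(C)/[CH:1]=[CH:4]/[N+](=O)[O-]`. In the nitrile oxide, C8 carries the bromine and is drawn with a triple bond to N2, which bears the positive formal charge; O9 at the other end bears the negative one. In the alkene, C1 carries the tert-butyl group and C4 the nitro group.

Which bonds have to change to reach `CC(C)(C)[C@H:1]1[O:9][N:2]=[C:8](Br)[C@@H:4]1[N+](=O)[O-]`? C8-C4 forms. O9-C1 forms as well, and with these two the ring of the product is closed. C8-N2 drops to a double bond. C4-C1 drops to a single bond. In the product the oxygen sits next to the carbon with the tert-butyl group, and the carbon with the bromine sits next to the carbon with the nitro group.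

Three things are open. Does the path pass through an intermediate on its way? Where on the path is the top of the energy, and how high is it? How do the two new bonds stand relative to one another at the top?

Two conventions are needed for the walk along the path. On energies, what follows is electronic energy at B3LYP-D3(BJ)/def2-SVP in the gas phase wherever nothing else is named, with each barrier counted from the complex of the two partners. On the bonds, by bond order is meant the Wiberg bond order in the IAO basis, by charge the IAO charge.

On the matter of an intermediate, the path runs in one stage.

The walk starts on the reactant side, and what to look at there is the pair of gaps across which the two molecules face one another, from C8 to C4 and from O9 to C1. In the calculation, at 25% of the stretch of the path in which the bonds change the electronic energy at B3LYP-D3(BJ)/def2-SVP in the gas phase is 11.8 kcal/mol above the complex of the two partners, with C8-C4 at 2.37 Å (bond order 0.16), O9-C1 at 2.37 Å (0.16).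

Where is the top? The computed path has it close by: the transition state comes at 33% of the stretch of the path in which the bonds change. Read from the bonds, judged by how far the bond changes have come, the transition state is early.

How do the two new bonds compare at that place? The bond orders say that at the transition state, C8-C4 and O9-C1 are about equally far along.

Beyond the top the same two gaps remain the thing to watch, now with an eye on whether the carbon end and the oxygen end of the nitrile oxide still show equal lengths. Further on, at 51% of the stretch of the path in which the bonds change the electronic energy at B3LYP-D3(BJ)/def2-SVP in the gas phase is 8.2 kcal/mol above the complex of the two partners, with C8-C4 at 2.03 Å (bond order 0.51), O9-C1 at 2.13 Å (0.42).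

Where does each new bond pass the middle of its own change? For the carbon-carbon bond, C8-C4 reaches half of its change at 50% of the stretch of the path in which the bonds change. For the carbon-oxygen bond, O9-C1 reaches half of its change at 55% of that stretch.

How high is the climb? The path itself shows a 12.3 kcal/mol barrier in electronic energy above the complex of the two partners at B3LYP-D3(BJ)/def2-SVP in the gas phase. A second energy evaluated on the same geometries yields a 15.2 kcal/mol barrier in electronic energy above the complex of the two partners at ωB97M-V/def2-TZVP//B3LYP-D3(BJ)/def2-SVP in the gas phase.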